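`N#Cc1ccc([C@H:6]2[CH:7]=[C:9](C(F)(F)F)[O:3]2)cc1`

A para-cyanophenyl group and a hydrogen sit on C6, a trifluoromethyl group sits on C9, and C7 between them carries a hydrogen of its own, in the step `N#Cc1ccc([C@H:6]2[CH:7]=[C:9](C(F)(F)F)[O:3]2)cc1>>N#Cc1ccc(/[CH:6]=[CH:7]/[C:9](C(F)(F)F)=[O:3])cc1`. The step drawn here, read from left to right, is a four-electron ring opening of a 2H-oxete.

On the left stands a single molecule with a ring that holds oxygen. That ring has four members: one oxygen and three carbons. C6 is the saturated ring carbon, and it is a stereocentre with its configuration drawn. C7 and C9 are the two ends of the ring double bond, and O3 is the ring oxygen, bridging C9 and C6. On the right stands a single open-chain molecule, an isomer of the one on the left. It is an enone and a trifluoromethyl ketone, with the aryl group on one end of its carbon-carbon double bond and the carbonyl carbon on the other, drawn trans.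

O3-C6 breaks, and the oxygen ring opens with it. No pair of atoms that stood apart on the left is bonded on the right. O3-C9 rises to a double bond, the carbonyl of the ketone. C9-C7 drops to a single bond. C7-C6 rises to a double bond. C6 is an alkene carbon on the right, and the stereocentre of the left-hand molecule is gone.

Energies, geometries and harmonic frequencies alike come from B3LYP-D3(BJ)/def2-SVP, gas phase; throughout this class one molecule becomes another; for both reaction energies the reactant side's energy is taken off the product side's: a difference between the reactant and the product, each at its lowest located minimum; free energies are for ideal gases at 298.15 K, each species at 1 atm. This step's reaction energy: -32.5 kcal/mol in electronic energy, -33.4 kcal/mol in free energy; the correction is -0.9 kcal/mol. -1.2 kcal/mol is the entropy term by itself: with the count of molecules unchanged, translation carries over and rotation nearly so; beside the entropy term stands +0.3 kcal/mol of zero-point energy and thermal enthalpy. Taking every class together, over 14,077 computed steps in which one molecule becomes another, none larger than 26 non-hydrogen atoms, around a median of 0.0 kcal/mol, four in five of the corrections lie from -1.7 kcal/mol to +2.8 kcal/mol; so a step of no known class is estimated by its electronic reaction energy unchanged, with 2.8 kcal/mol as the margin. Among 319 counted steps of this class the median correction is -1.3 kcal/mol; -2.0 kcal/mol to -0.7 kcal/mol holds four in five; the step told here stands inside that range. On a further step of the class the estimate of the reaction energy in free energy is its electronic reaction energy less 1.3 kcal/mol, give or take 0.7 kcal/mol, that range's farthest reach from its median; the two margins come from how far the corrections scatter; the error of the level itself is in neither. On this step the coarser rule adds nothing: -32.5 kcal/mol against -33.4 kcal/mol computed, 0.9 kcal/mol apart, inside the coarser rule's margin of 2.8 kcal/mol. By the class's rule the estimate is -32.5 kcal/mol less 1.3 kcal/mol, or -33.8 kcal/mol: a gap of 0.4 kcal/mol to the computed -33.4 kcal/mol, inside that rule's margin of 0.7 kcal/mol; of the two the class's rule lands nearer.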